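What could be seen before any number existed? Only the drawn reaction, `N[C:4](=O)[N:5](O)[C:1](=O)[CH3:6]>>N[C:4](=O)[CH3:6].O=[C:1]=[N:5]O`, the changing bonds, and the method to be used. No geometry and no energy of the saddle point lay before the forecaster.

The structures say this much. In the reactant `N[C:4](=O)[N:5](O)[C:1](=O)[CH3:6]`, N5 carries a hydroxyl group and sits between two carbonyl carbons, C1 and C4. C1 bears the methyl carbon C6, and C4 bears an amino group. In the products `[CH3:6][C:4](N)=O` and `O=[C:1]=[N:5]O`, the methyl group stands on C4. C6-C4 forms, C6-C1 breaks and N5-C4 breaks. The four atoms C6, C1, N5 and C4 make up the ring of the transition state.

What would have to be known to name a barrier? The forecaster reasoned that a methyl carbon has no lone pair and no pi system to support a bridge between two carbons. It pictured the bridging methyl group as a carbanion-like fragment between two electrophilic carbonyl carbons, and it expected both partial bonds to that carbon to be long and weak. The forecaster thought that the carbonyl oxygens and the groups on C4 and N5 would not make up for the cost of a four-centre arrangement. A high barrier was therefore expected.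

And the look of the saddle point? The forecaster argued that the methyl group would be exchanged between two alike carbonyl carbons. It expected the two bonds to C6 to be stretched to a like degree, with the breaking one expected to be the slightly shorter. The transition state should therefore be central.

Now the geometry. Where does the methyl carbon stand at the saddle point? The calculation gives lengths of 1.88 Å for C6-C4 and 2.15 Å for C6-C1 and 1.65 Å for N5-C4 at the transition state. On the two bonds to C6: C6-C1 at the transition state, 2.15 Å, is longer than C6-C4, 1.88 Å. The forecast that the breaking bond would be the slightly shorter one does not hold.

Lengths alone do not say how far a bond has changed, and a scale is needed for that: the bond orders are of Wiberg's kind, in the IAO basis and the charges are IAO charges, at B3LYP-D3(BJ)/def2-SVP on the data set's geometries. On that scale the calculation gives a C6-C4 bond order of 0.54 at the transition state and a C6-C1 bond order of 0.26. For the bond from the nitrogen it gives an N5-C4 bond order of 0.60. On the two breaking bonds: at the transition state, N5-C4 is less advanced than C6-C1. Over all three, on average the three forming and breaking bonds stand at 57% of their change in bond order at the transition state. Is the methyl carbon negative there? The calculation gives a charge of -0.55 e on C6, beside a charge of 0.54 e on C1 and a charge of 0.48 e on C4.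

How high, then, and by which convention? Here energies are given in electronic energy at B3LYP-D3/TZVP in the gas phase, unless something else is named, and a barrier is counted from the reactant as the data set optimised it on its own. The RGD1 data set reports no path followed from this saddle point at a DFT level; it assigned the saddle point to this reaction with a trained classifier; the energies, at B3LYP-D3/TZVP, are the set's own, and the bond orders and charges are ours, at B3LYP-D3(BJ)/def2-SVP on the set's geometries. For the forward step the calculation gives a barrier in electronic energy at B3LYP-D3/TZVP in the gas phase (above the reactant as the data set optimised it on its own) that comes to 100.5 kcal/mol. Between the two sides it gives a reaction energy in electronic energy at B3LYP-D3/TZVP in the gas phase (between the molecules of the two sides, each as the data set optimised it on its own) that comes to 33.5 kcal/mol. For the way back it gives a reverse barrier in electronic energy at B3LYP-D3/TZVP in the gas phase (above the separate products, each as the data set optimised it on its own) that comes to 67.0 kcal/mol.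

The verdicts remain, item by item. On the forming bond: the blind forecast of 2.15 Å for C6-C4 at the transition state was 0.27 Å too long. On the breaking bond to the methyl carbon: the forecast of 2.05 Å for C6-C1 was 0.10 Å too short, which counts as a hit. On the position of the saddle point: the blind forecast that the transition state would be central holds: the saddle point is central. On the height: the blind forecast of 62.0 kcal/mol for the barrier in electronic energy at B3LYP-D3/TZVP in the gas phase (above the reactant as the data set optimised it on its own) was 38.5 kcal/mol too low.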